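How high is the barrier in this step? I turn to the drawing.

`[Au+:1]<-1(<-[C:4](#[C:2]1C)c1cccc(-c2nc(N)nc3ccccc23)c1[NH2:3])<-[P:5](C(C)C)(C(C)C)C(C)C>>[Au:1]([C:4]1=[C:2]([NH2+:3]c2c(cccc21)-c1c2ccccc2nc(n1)N)C)<-[P:5](C(C)C)(C(C)C)C(C)C`

What happens here is the closure of a five-membered ring by a neighbouring heteroatom on a gold-bound alkyne. I start at the metal. Au1 holds C2 and C4 of the alkyne side-on. The ligands on Au1 at the start include triisopropylphosphine. The structures and energies were produced by the neural network potential OrbMol v2. C2 carries a methyl group and C4 an aryl ring. N3 is an amine on that ring. Its carbon lies between the one bearing C4 and the one bearing an aminoquinazoline group. By the drawing, C2-N3 forms while Au1-C2 breaks. The whole bears one positive charge in all, with no counterion.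

The forecaster saw the structures, the type of step, the method and a remark on the start, and no number. The forecaster reasoned that the cationic metal, with its bulky and strongly donating phosphine, polarised the side-on alkyne, and that attack by N3 at C2 was an endo closure in which the metal had to slip towards C4 and end as a firm vinyl bond. It counted the short tether and the strong bending of the alkyne as a cost, along with an aniline nitrogen whose lone pair was shared with the ring. Against those costs it set the strong activation by the cationic metal and the help of the methyl group in stabilising positive character at C2, and it settled on a modest barrier. It saw the driving force limited, as the product was an ammonium with no base to take the proton and nothing in the gas phase to ease the charge. Yet a carbon-nitrogen sigma bond and a strong metal-vinyl bond replaced a pi bond, and the ortho quinazoline nitrogen could accept a hydrogen bond from the ammonium, so it settled on a fair exothermicity. It pictured an early to central saddle point, with the metal already sliding towards C4 and Au1-C2 stretched well past its side-on value.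

Now the calculation. OrbMol v2 was fitted to ωB97M-V/def2-TZVPD, and a small network trained at this level on similar steps corrected the electronic energies. The electronic energies hold no zero-point energy. Numbers mean gas-phase electronic energy, measured from the starting minimum, except where stated. I find a saddle point 14.5 kcal/mol above the start in electronic energy. The barrier rests on a single starting conformer. On the barrier in electronic energy the forecaster said 13.0 kcal/mol, which is 1.5 kcal/mol too low. I also get an activation barrier of 15.5 kcal/mol in free energy (298 K, one atmosphere, low modes after Grimme). The correction enters the electronic energy only, and the thermal terms are the potential's own. What does the step release? The step ends 10.6 kcal/mol below its start in electronic energy. On end minus start in electronic energy the forecaster said -9.0 kcal/mol, which is 1.6 kcal/mol too high. The free energy of the step at 298 K comes to -6.2 kcal/mol. I read a return barrier of 25.1 kcal/mol in electronic energy.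

Where does the saddle point sit along the new bond? At the saddle point C2-N3 is 2.32 Å, after the step 1.50 Å. On C2-N3 at the saddle point the forecaster gave 1.97 Å, which is 0.35 Å too short. And the metal? Au1-C2 is 2.29 Å before the step, 2.71 Å at the saddle point and 3.07 Å after the step. For Au1-C2 in the transition structure the forecast came to 2.68 Å, 0.03 Å too short. At the transition state Au1-C4 measures 2.11 Å; it is 2.31 Å before the step and 2.07 Å after the step. C4-C2 comes to 1.26 Å in the transition structure, against 1.23 Å before the step and 1.34 Å after the step. The angle Au1-C4-C2 passes from 73° through 104° at the saddle point to 127°. The angle P5-Au1-C4 is 175° in the transition state and 179° after the step.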